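At the reactant end of the path stands a single molecule, with every bond as drawn. The reaction as drawn is `COC(=O)c1ccc([C@@:1]2(C)[CH:4]=[CH:2][O:6]2)cc1>>COC(=O)c1ccc(/[C:1](C)=[CH:4]\[CH:2]=[O:6])cc1`. The reactant holds a four-membered ring of three carbons and one oxygen, and a benzene ring with a methyl ester group in the para position. In the labelled drawing, C1 has four neighbours: the methyl group, the benzene ring, C4 and O6. O6 has two carbon neighbours, C1 and C2, and a double bond joins C2 and C4. C1 is drawn as a stereocentre. As drawn, from left to right, this step is a four-electron ring opening of a 2H-oxete.

Reading across the arrow, one bond breaks: O6-C1. C4-C1 rises to a double bond, O6-C2 rises to a double bond, and C2-C4 drops to a single bond. The product side shows an open chain of C1, C4, C2 and O6, in which C2 and O6 make up an aldehyde group. There, C1 has three neighbours and O6 has one, C2. C4 and C2 each carry one hydrogen on both sides of the arrow. The methyl group, the benzene ring and the ester group are drawn alike on both sides. The drawing shows which atoms are linked, and it is silent on energies and on the course of the bond changes.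

For the energies that come next, barriers are counted from the minimum at the reactant end of the path; unless something else is named they are given in electronic energy, in the gas phase, at B3LYP-D3(BJ)/def2-SVP. For the bonds, the bond orders are of Wiberg's kind, in the IAO basis. The path runs in one stage.

The bond to watch along the path is O6-C1, the one bond that breaks. At 7% of the stretch of the path in which the bonds change the electronic energy at B3LYP-D3(BJ)/def2-SVP in the gas phase is 7.4 kcal/mol above the minimum at the reactant end of the path, with O6-C1 at 1.57 Å (bond order 0.83).

At what point is O6-C1 half changed? O6-C1 is half changed at 61% of the stretch of the path in which the bonds change.

Where does the transition state lie? The transition state lies at 68% of that stretch. Judged by how far the bond changes have come, the transition state is central.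

How high does the energy stand at that transition state? The calculation finds a barrier in electronic energy above the minimum at the reactant end of the path at B3LYP-D3(BJ)/def2-SVP in the gas phase that comes to 21.9 kcal/mol. Beside it stands a barrier in electronic energy above the minimum at the reactant end of the path at ωB97M-V/def2-TZVP//B3LYP-D3(BJ)/def2-SVP in the gas phase that comes to 26.6 kcal/mol.

Then the atoms to look at are O6 and C1 once more. At 97% of the stretch of the path in which the bonds change the electronic energy at B3LYP-D3(BJ)/def2-SVP in the gas phase is 15.0 kcal/mol above the minimum at the reactant end of the path, with O6-C1 at 2.29 Å (bond order 0.13). At 97% of that stretch the path is not yet at its end: the energy there lies 40.8 kcal/mol above the minimum at the product end of the path. The step as a whole carries a reaction energy of -25.8 kcal/mol in electronic energy between the minima at the two ends of the path at B3LYP-D3(BJ)/def2-SVP in the gas phase.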